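`CS(=O)(=O)[C:7]([CH:6]=[CH2:9])=[CH2:2].O=[N+]([O-])[CH:3]=[CH2:4]`

Look at the ring of six atoms in which every bond of this step changes: C9, C6, C7 and C2 come from the diene `C=CC(=C)S(C)(=O)=O`, C3 and C4 come from its partner `C=C[N+](=O)[O-]`. You can trace the ring with a finger on the labelled reaction, `CS(=O)(=O)[C:7]([CH:6]=[CH2:9])=[CH2:2].O=[N+]([O-])[CH:3]=[CH2:4]>>CS(=O)(=O)[C:7]1=[CH:6][CH2:9][CH2:4][C@@H:3]([N+](=O)[O-])[CH2:2]1`. The methylsulfonyl group stands on C7, the nitro group on C3. What has to happen? C9-C4 forms and C2-C3 forms, and the product is a cyclohexene. Between them, C6-C7 rises to a double bond. C9-C6 drops to a single bond, C7-C2 drops to a single bond, and C4-C3 drops to a single bond. The saddle point that the calculation locates is the exo one.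

Now you ask how high the barrier is. That question hides two others. From which starting point do you count? And at which level of theory do you take the energy? You need a convention before any number means something. Let us fix it: unless something else is named, an energy here is an electronic energy at ωB97M-V/def2-TZVP on geometries from B3LYP-D3(BJ)/def2-SVP in the gas phase, and a barrier is counted from the separated molecules.

With that settled, the saddle point stands at a barrier in electronic energy above the separated molecules at ωB97M-V/def2-TZVP//B3LYP-D3(BJ)/def2-SVP in the gas phase that comes to 13.0 kcal/mol. Is that the one value you may quote for this saddle point? Let us change the starting point and keep everything else. The two molecules can meet in a complex on the way to the ring, and from there the same saddle point shows a barrier in electronic energy above the complex of the two partners at ωB97M-V/def2-TZVP//B3LYP-D3(BJ)/def2-SVP in the gas phase that comes to 19.3 kcal/mol.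

How far apart do the two zeros lie at the level that gave the geometries? There, counted from the complex of the two partners the barrier in electronic energy at B3LYP-D3(BJ)/def2-SVP in the gas phase is 9.7 kcal/mol higher than counted from the separated molecules. The depth of the complex is no sharp number here: in a double-zeta basis close partners borrow each other's basis functions, and that lowers both the complex and the transition state by a few kcal/mol against the separated molecules.

Now hold the starting point at the separated molecules and vary the level. What does each one give? Side by side, keeping the structures of the saddle point and of the minima on both sides as B3LYP-D3(BJ)/def2-SVP gave them, the barrier in electronic energy above the separated molecules in the gas phase is 6.5 kcal/mol at B3LYP-D3(BJ)/def2-SVP, 14.4 kcal/mol at B3LYP/6-31G(d), 6.0 kcal/mol at B3LYP-D3(BJ)/6-31G(d), 8.8 kcal/mol at M06-2X/6-31G(d) and 13.0 kcal/mol at ωB97M-V/def2-TZVP. Next come the shifts against the geometry's own level, one at a time. To begin, in electronic energy in the gas phase, the change from B3LYP-D3(BJ)/def2-SVP to B3LYP/6-31G(d)//B3LYP-D3(BJ)/def2-SVP raises the barrier, counted from the separated molecules, by 7.9 kcal/mol. With the dispersion-corrected variant in that basis, in electronic energy in the gas phase, the change from B3LYP-D3(BJ)/def2-SVP to B3LYP-D3(BJ)/6-31G(d)//B3LYP-D3(BJ)/def2-SVP moves the barrier, counted from the separated molecules, by 0.6 kcal/mol, which counts as about the same. And for the remaining functional, in electronic energy in the gas phase, the change from B3LYP-D3(BJ)/def2-SVP to M06-2X/6-31G(d)//B3LYP-D3(BJ)/def2-SVP raises the barrier, counted from the separated molecules, by 2.3 kcal/mol.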